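`Fc1ccc([C:1](COc2ccccc2Br)=[O:9])c(F)c1.[FeH2:4]<-1<-2(<-[C-]#[O+])<-[NH:6](CC[P:3]1(C)C)CC[P:2]2(C)C`

Organic partner first: it is a ketone, and the drawing gives it no bond to the iron complex. C1 carries O9, a difluorophenyl ring and a methylene group, and that methylene leads through an ether oxygen to a bromophenyl ring. Here is the step.

`Fc1ccc([C:1](COc2ccccc2Br)=[O:9])c(F)c1.[FeH2:4]<-1<-2(<-[C-]#[O+])<-[NH:6](CC[P:3]1(C)C)CC[P:2]2(C)C>>[FeH+:4]<-1<-2(<-[P:3](C)(CC[NH:6]1CC[P:2]2(C)C)C)<-[C-]#[O+].Fc1ccc([C@H:1](COc2ccccc2Br)[O-:9])c(F)c1`

At the start the two molecules lie together as a single complex. The step is the shift of a hydride from a pincer complex of iron to a carbonyl group, as far as the ion pair. Now read the metal side. At the start Fe4 holds carbon monoxide and an amine pincer with two dimethylphosphino arms. Ethylene chains link N6 to P2 and to P3, N6 also carries H6, and Fe4 holds the hydrides H4a and H4b. In the drawing an arrow marks a bond for which the ligand gives both electrons. The origin of energies and structures is OrbMol v2, a neural network potential. Next, the atoms that move. By the drawing, C1-H4b forms while Fe4-H4b breaks. The end drawing has an alkoxide at O9, a defined stereocentre at C1, and a cationic iron centre that keeps H4a, carbon monoxide and the pincer. All three points were computed with paired spins, as a singlet.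

What does the drawing leave open? How far along is H4b at the transition state, on its way from Fe4 to C1? Has O9 already made contact with H6 there? Does H4b let go of Fe4 entirely in the second minimum? And how much energy does the passage cost?

Take the moving hydride first. C1-H4b is 1.70 Å at the transition state, and Fe4-H4b is 1.64 Å in the transition state. Then the pincer hydrogen and the carbonyl group. O9···H6 is 1.79 Å at the saddle point, and N6-H6 is 1.03 Å at the saddle point. O9-C1 is 1.24 Å at the saddle point. Then the atoms that stay on iron. Fe4-H4a stands at 1.54 Å at the transition state. Fe4-P2 is 2.19 Å at the saddle, and Fe4-P3 is 2.18 Å at the transition state.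

On to the second minimum. The step ends at an ion pair, in which O9 is held by H6 on N6. At the end H4b still bridges to Fe4, although the drawing gives no bond. No bond lengths are given for the start and the end, as too few were checked.

Last come the energies. OrbMol v2 approximates ωB97M-V/def2-TZVPD, and a small network taught at this level on similar steps corrected the electronic energies. Electronic energies contain no zero-point energy, while a hydrogen moves in this step. The zero is the starting minimum, in gas-phase electronic energy. Going forward from the ketone complex, the hydride transfer has a 3.4 kcal/mol barrier. Just one starting conformer and arrangement of the partners was followed. The second minimum sits 4.1 kcal/mol below the first, with a return barrier of 7.5 kcal/mol. Only this step of the cycle was calculated.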